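What does the step `C[C:1](=[O:7])[C:4](C(F)(F)F)=[C:8]=[O:3].C[C:10]#[CH:9]>>C[c:1]1[o:7][cH:9][c:10](C)[c:8](=[O:3])[c:4]1C(F)(F)F` build from its two reactants, and what becomes of each reacting atom?

In `C[C:1](=[O:7])[C:4](=[C:8]=[O:3])C(F)(F)F`, O7 is the oxygen of a ketone whose carbon C1 bears a methyl group. C1 is joined to C4, which bears the trifluoromethyl group and is the inner carbon of the ketene. C8 is the outer ketene carbon, double-bonded to both C4 and O3. In `[CH:9]#[C:10]C`, C9 is the alkyne carbon that bears hydrogen and C10 the alkyne carbon that bears the methyl group.

The step drawn here, read from left to right, is a [4+2] cycloaddition of an alpha-oxoketene with an alkyne to a 4H-pyran-4-one.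

Two bonds form, O7-C9 and C8-C10, and no bond breaks. C9-C10 changes from a triple to a double bond. O7-C1 drops to a single bond, C4-C8 drops to a single bond, and C1-C4 rises to a double bond. The product `C[c:1]1[o:7][cH:9][c:10](C)[c:8](=[O:3])[c:4]1C(F)(F)F` is a six-membered ring with one oxygen in it and a carbonyl group on the ring carbon opposite that oxygen. In this ring, O7 lies between C1 and C9, and C4 lies between C1 and C8.

The geometries come from B3LYP-D3(BJ)/def2-SVP and stay the same at both levels; all energies are electronic energies in the gas phase; a reaction energy is the difference between the separate, relaxed molecules of the two sides. This step's reaction energy is -61.8 kcal/mol at B3LYP-D3(BJ)/def2-SVP and -53.6 kcal/mol at B3LYP-D3(BJ)/def2-TZVP; the shift is +8.2 kcal/mol. Over 277 counted steps of this class, the same change of level shifts the reaction energy by +7.7 kcal/mol in the median, by +7.0 kcal/mol to +8.8 kcal/mol in eight of ten; this step is among those counted and lies inside that span. For a further step of this class, add 7.7 kcal/mol to the value at B3LYP-D3(BJ)/def2-SVP, and the result estimates that step's reaction energy at B3LYP-D3(BJ)/def2-TZVP, allowing 1.1 kcal/mol, that span's farthest reach from its median; the margin tells how well the one level can stand in for the other in this class, not how accurate either is. For this step the rule yields -61.8 kcal/mol plus 7.7 kcal/mol, that is -54.1 kcal/mol, against -53.6 kcal/mol at B3LYP-D3(BJ)/def2-TZVP, 0.5 kcal/mol away, inside the margin.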